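Which bonds change in `Clc1cccc([C:8](=[O:2])/[CH:7]=[CH:9]\[O:5][SiH3:3])c1>>Clc1cccc(/[C:8]([O:2][SiH3:3])=[CH:7]/[CH:9]=[O:5])c1`, and what stands at the reacting atoms? O2-Si3 has to form and O5-Si3 has to break. As drawn, from left to right, this step is a 1,5-shift of a silyl group between the two oxygens of a silyl enol ether of a 1,3-dicarbonyl compound. The reactant is an aryl ketone whose carbonyl carbon C8, double-bonded to O2, carries a benzene ring and C7. C7 is double-bonded to C9, and C9 holds O5, the oxygen that bears the silyl group; C8 and O5 stand cis across that double bond as drawn. C7 and C9 each carry one hydrogen, and Si3 carries three. The benzene ring has a chlorine meta to the ring carbon joined to C8. The product is an aldehyde: C9 is its carbonyl carbon, with O5 as the carbonyl oxygen, and C9 is joined to C7. Si3 stands on O2 in the product, and O2 and C9 stand cis across the double bond between C8 and C7 as drawn. C9-O5 rises to a double bond and O2-C8 drops to a single bond. C8-C7 rises to a double bond and C7-C9 drops to a single bond. Barriers are told in electronic energy, at B3LYP-D3(BJ)/def2-SVP; the structures are the gas-phase ones throughout, and a solvent model is laid on them in single-point calculations; a barrier is counted from the reactant at its lowest located minimum. From a conductor-like polarizable continuum model of acetonitrile to the SMD (solvation model based on density) continuum model of acetonitrile this step's barrier goes from 4.3 kcal/mol to 4.1 kcal/mol; the shift with the change of model is -0.2 kcal/mol. With 171 steps of this class counted, a median shift of -0.2 kcal/mol is found, and a span of -0.3 kcal/mol to -0.2 kcal/mol for eight of ten; this step belongs to those counted and lies at the upper edge of that span. Turning to a further step of this class, take 0.2 kcal/mol off the value in the conductor-like model of acetonitrile, and the result estimates that step's barrier in the SMD model of acetonitrile, in most cases within 0.1 kcal/mol (so far does the span reach from its median); the margin is as wide as the shift scatters in the class and says nothing of a model's accuracy. Put to this step, the rule gives 4.3 kcal/mol less 0.2 kcal/mol, or 4.1 kcal/mol: to the tenth the barrier computed in the SMD model of acetonitrile; without the 0.2 kcal/mol of the rule the gap is 0.2 kcal/mol.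

How often such an estimate holds was counted on some computed cases of the class; for further cases it may hold less often.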